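Exam question: for the step `C[B:3](C)[CH2:4]/[CH:7]=[CH:1]/c1ccc(C#N)cc1>>C[B:3](C)[C@@H:1](c1ccc(C#N)cc1)[CH:7]=[CH2:4]`, which bonds change between which labelled atoms, and how high is its barrier at two kinds of calculation?

Begin with the reactant, `C[B:3](C)[CH2:4]/[CH:7]=[CH:1]/c1ccc(C#N)cc1`. Boron B3 carries two methyl groups and the methylene carbon C4, three bonds to carbon in all, and neither the reactant nor the product has a formal charge. C4 bears two hydrogens and is joined by a single bond to C7. C7 bears one hydrogen and is joined by a double bond to C1. C1 bears one hydrogen and a benzene ring, and that ring has a cyano group on the carbon opposite the one attached to C1. The C7-C1 double bond is drawn trans: C4 and the ring stand on opposite sides of it.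

As drawn, from left to right, this step is a 1,3-borotropic shift of an allylboron compound.

The three carbons C4, C7 and C1 make up the allyl chain, and boron starts on one end of it and finishes on the other. Four bonds change in this single step. B3-C1 forms and B3-C4 breaks. C4-C7 rises to a double bond, and C7-C1 drops to a single bond. The two methyl groups on boron, the benzene ring and the cyano group take no part in these changes.

In the product, `[CH2:4]=[CH:7][C@@H:1]([B:3](C)C)c1ccc(C#N)cc1`, C1 now bears boron, the ring, C7 and one hydrogen, four different groups, and it is drawn as a stereocentre. C4 is now a terminal methylene end.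

Geometries from B3LYP-D3(BJ)/def2-SVP; on them electronic energies in the gas phase, barriers from the reactant at its lowest located minimum. This step's barrier is 16.2 kcal/mol at B3LYP-D3(BJ)/def2-SVP and 17.8 kcal/mol at B3LYP-D3(BJ)/def2-TZVP: it moves by +1.6 kcal/mol. In its class, 47 steps computed alike, the same change comes to +2.2 kcal/mol in the median and to between +1.4 kcal/mol and +2.6 kcal/mol in eight of ten: this step lies inside that span. A next step of this class computed alike: its barrier at B3LYP-D3(BJ)/def2-SVP plus the class's median, give or take 0.8 kcal/mol, is what to expect at B3LYP-D3(BJ)/def2-TZVP: it held in eight of ten or more of these steps. For this step the sum is 18.4 kcal/mol and the barrier at B3LYP-D3(BJ)/def2-TZVP 17.8 kcal/mol: 0.6 kcal/mol apart, within the allowance.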